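We begin with what the forecaster could see: the structures, the bonds that change, the level and the medium. It could see no number of the calculation, and that limit stays on the board with us.

Here is the step as drawn: `c1c(c(cc(-c2c(Cl)[c:6]([O-:4])nc(n2)N)c1)Cl)Cl.C[CH2:1][Br:2]>>c1(nc(N)n[c:6](c1Cl)[O:4][CH2:1]C)-c1ccc(c(c1)Cl)Cl.[Br-:2]`. The step is a substitution of halide by an aryloxide. Let us read the drawing slowly. The substrate carries O4 on the ring carbon C6, with a formal negative charge on O4. The bromoethane carries Br2 on its methylene carbon C1. Between the two sides O4-C1 forms and C1-Br2 breaks, and Br2 appears as bromide.

Now the forecaster's reasoning, told from these structures alone. The forecaster thought that O4 would be a poor nucleophile by the standards of bare oxyanions. It reasoned that the charge would be spread over the ring nitrogens and the oxygen, and that the ring chlorine and the dichlorophenyl group would stabilise it further. The forecaster concluded that this weakness would push the barrier up. The forecaster expected the methyl group on C1 to add to the barrier. Bromide should be a good leaving group, and the forecaster judged that this would offset part of the rise. For the geometry, the forecaster reasoned that a weak nucleophile would give a somewhat late transition state. It expected a stretched C1-Br2 at that saddle point and a long O4-C1 beside it.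

So we turn to the calculation. OrbMol v2 (a neural network potential) produced both geometries and energies. For the energy, gas-phase free energy (1 atm, 298 K, low modes after Grimme) is meant, counted from the complex of the two partners, save where noted. For this step the calculation yields an 18.0 kcal/mol barrier. The blind guess of 19.0 kcal/mol for the barrier proved 1.0 kcal/mol too high. A single starting conformer underlies the barrier.

Now the bonds themselves, and here GFN2-xTB supplied charges and Wiberg bond orders. Take the bond to the bromine. We write C1-Br2 at 1.98 Å at the path's reactant end and, beside it, C1-Br2 at 2.50 Å in the transition state. The forecast of 2.38 Å for C1-Br2 turned out 0.12 Å too short. The same picture carries a bond order of 0.51 for C1-Br2.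

We move over to the oxygen. The saddle point has a bond order of 1.43 for C6-O4 and a bond order of 0.32 for O4-C1. For the new bond we set two pictures side by side, with O4-C1 at 1.47 Å at the path's product end and O4-C1 at 2.02 Å at the saddle point. The forecast of 2.02 Å for O4-C1 turned out right to the printed digit. The potential approximates ωB97M-V in def2-TZVPD.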